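What can be read off before any energy is trusted? Begin with the drawing: `O=C[C:1]([CH:8]=[CH2:5])=[CH2:6].C[C:4](c1ccco1)=[S:2]>>C[C@:4]1(c2ccco2)[CH2:6][C:1](C=O)=[CH:8][CH2:5][S:2]1`. In `[CH2:5]=[CH:8][C:1](=[CH2:6])C=O`, C1 carries the formyl group and stands next to C6, a terminal methylene carbon; C8 links C1 to C5, the other terminal methylene carbon. In `C[C:4](=[S:2])c1ccco1`, C4 carries a methyl group and a furan ring and is double-bonded to S2. The new bonds are C6-C4 and C5-S2. C1-C8 gains double-bond character. C6-C1, C8-C5 and C4-S2 each drop to a single bond. As drawn, from left to right, this step is a hetero-Diels-Alder reaction of a diene with a thiocarbonyl compound. The computed transition state is endo, and its reacting atoms form a ring of six atoms.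

How high is the barrier of this step? And when one saddle point can be quoted as several numbers, which quantity is meant by each? A convention has to stand before any figure: energies are given in electronic energy at ωB97M-V/def2-TZVP//B3LYP-D3(BJ)/def2-SVP in the gas phase and a barrier is counted from the separated molecules, unless something else is named. On that convention, the calculation finds a barrier that comes to 10.7 kcal/mol in electronic energy above the separated molecules at ωB97M-V/def2-TZVP//B3LYP-D3(BJ)/def2-SVP in the gas phase.

That figure treats the nuclei as motionless, so what do vibrations do to it? Zero-point energy brings a barrier that comes to 11.8 kcal/mol in electronic energy with zero-point energy above the separated molecules at ωB97M-V/def2-TZVP//B3LYP-D3(BJ)/def2-SVP in the gas phase. Enthalpy comes next, with a barrier that comes to 11.2 kcal/mol in enthalpy above the separated molecules at ωB97M-V/def2-TZVP//B3LYP-D3(BJ)/def2-SVP in the gas phase. What about free energy? The harmonic treatment shows a barrier that comes to 25.6 kcal/mol in free energy (harmonic, 1 atm) above the separated molecules at ωB97M-V/def2-TZVP//B3LYP-D3(BJ)/def2-SVP in the gas phase.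

Can the soft vibrations be left harmonic? The treatment of low modes after Grimme gives each vibration an entropy between that of a harmonic oscillator and that of a free rotor, the softer the vibration, the closer to the rotor, while zero-point energy and enthalpy stay harmonic. With it, the step has a barrier that comes to 26.3 kcal/mol in free energy (low modes after Grimme, 1 atm) above the separated molecules at ωB97M-V/def2-TZVP//B3LYP-D3(BJ)/def2-SVP in the gas phase.

Does the standard state matter as well? The harmonic treatment now shows a barrier that comes to 23.7 kcal/mol in free energy (harmonic, 1 M) above the separated molecules at ωB97M-V/def2-TZVP//B3LYP-D3(BJ)/def2-SVP in the gas phase. Its counterpart with treated low modes is a barrier that comes to 24.4 kcal/mol in free energy (low modes after Grimme, 1 M) above the separated molecules at ωB97M-V/def2-TZVP//B3LYP-D3(BJ)/def2-SVP in the gas phase.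

Does the electronic barrier depend on the level of theory? Level after level on the same structures (the saddle point and the minima on both sides, from B3LYP-D3(BJ)/def2-SVP), the barrier in electronic energy above the separated molecules in the gas phase reads 4.9 kcal/mol at B3LYP-D3(BJ)/def2-SVP, 5.8 kcal/mol at B3LYP-D3(BJ)/6-31G(d), 8.4 kcal/mol at B3LYP-D3(BJ)/def2-TZVP, 11.6 kcal/mol at ωB97X-D/6-311+G(d,p) and 10.7 kcal/mol at ωB97M-V/def2-TZVP. Each of the other levels can then be set against the level of the geometry. To begin with, from B3LYP-D3(BJ)/def2-SVP to B3LYP-D3(BJ)/6-31G(d)//B3LYP-D3(BJ)/def2-SVP the barrier, counted from the separated molecules, moves by 0.9 kcal/mol: the two values count as about the same; both barriers are in electronic energy in the gas phase. Next, from B3LYP-D3(BJ)/def2-SVP to B3LYP-D3(BJ)/def2-TZVP//B3LYP-D3(BJ)/def2-SVP the barrier, counted from the separated molecules, rises by 3.5 kcal/mol; both barriers are in electronic energy in the gas phase. Then, from B3LYP-D3(BJ)/def2-SVP to ωB97X-D/6-311+G(d,p)//B3LYP-D3(BJ)/def2-SVP the barrier, counted from the separated molecules, rises by 6.7 kcal/mol; both barriers are in electronic energy in the gas phase.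

What does a continuum solvent do to the barrier? For the polar solvent, at B3LYP-D3(BJ)/def2-SVP, in electronic energy, a conductor-like polarizable continuum model of acetonitrile in place of the gas phase raises the barrier, counted from the separated molecules, by 1.4 kcal/mol, and at B3LYP-D3(BJ)/def2-SVP, in electronic energy, the SMD (solvation model based on density) continuum model of acetonitrile in place of the gas phase raises the barrier, counted from the separated molecules, by 1.2 kcal/mol. Turning to the other solvent, at B3LYP-D3(BJ)/def2-SVP, in electronic energy, a conductor-like polarizable continuum model of toluene in place of the gas phase moves the barrier, counted from the separated molecules, by 0.6 kcal/mol: the two values count as about the same, and at B3LYP-D3(BJ)/def2-SVP, in electronic energy, the SMD (solvation model based on density) continuum model of toluene in place of the gas phase raises the barrier, counted from the separated molecules, by 1.1 kcal/mol.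

Where does the step lead? It leads to `C[C@]1(c2ccco2)CC(C=O)=CCS1`. The step has a reaction energy of -33.2 kcal/mol in electronic energy between the minima at the two ends of the path at ωB97M-V/def2-TZVP//B3LYP-D3(BJ)/def2-SVP in the gas phase. It also has a reaction energy of -26.6 kcal/mol in electronic energy between the minima at the two ends of the path at B3LYP-D3(BJ)/def2-SVP in the gas phase.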